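The 2-chlorophenyl member: `Clc1ccccc1[C:1]#[N+:4][O-:9].CS[CH:8]=[CH2:7]>>CS[C@@H:8]1[C:1](c2ccccc2Cl)=[N:4][O:9][CH2:7]1`

The ethyl member: `CC[C:1]#[N+:4][O-:9].CS[CH:8]=[CH2:7]>>CC[C:1]1=[N:4][O:9][CH2:7][C@@H:8]1SC`

Taken from left to right as drawn, the one reaction is a 1,3-dipolar cycloaddition of a nitrile oxide to an alkene and so is the other.

Same in both: the partner on the left, methyl vinyl sulfide, whose C8 carries the methylthio group and whose C7 is the bare methylene end, and the three-atom unit C1, N4, O9 of the nitrile oxide it meets. Left-hand side of each reaction, then: two separate molecules, the nitrile oxide with its triple C1-N4 bond, positive N4 and negative O9, plus the alkene with its C7-C8 double bond. Right-hand side: one molecule, a five-membered ring running C1, N4, O9, C7, C8. Two bonds form, C1-C8 and O9-C7, and these close the ring. C1-N4 drops to a double bond, C7-C8 drops to a single bond, and the formal charges on N4 and O9 are gone. The one change between members is the group on C1: a 2-chlorophenyl group in the 2-chlorophenyl member, with chlorine on the ring carbon next to the one bound to C1, and an ethyl group in the ethyl member. On both sides of both reactions that group sits directly on C1, an atom whose bonds change.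

The same structures, those optimised at B3LYP-D3(BJ)/def2-SVP, are used at both levels; what is compared throughout is the electronic reaction energy in the gas phase; either member's reaction energy is a difference between the separate, relaxed molecules of the two sides: right-hand side less left-hand side; reaction energies are ranked with their signs, the more negative being the lower, and not ranked at 1.0 kcal/mol or less apart.

The 2-chlorophenyl member's reaction energy at B3LYP/def2-SVP amounts to -31.6 kcal/mol, the ethyl member's to -34.4 kcal/mol: the ethyl member is lower in reaction energy by 2.8 kcal/mol.

At B3LYP-D3(BJ)/def2-SVP the 2-chlorophenyl member shows a reaction energy of -41.3 kcal/mol, the ethyl member one of -42.1 kcal/mol, 0.8 kcal/mol from each other: no lower member is named.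

Subtracting the 2-chlorophenyl member's reaction energy from the ethyl member's gives the energy of a formal exchange: the ethyl member's reaction forwards, the 2-chlorophenyl member's backwards.

On going from B3LYP/def2-SVP to B3LYP-D3(BJ)/def2-SVP the reaction energy of the 2-chlorophenyl member shifts by -9.7 kcal/mol, the one of the ethyl member by -7.7 kcal/mol; the difference was -2.8 kcal/mol and becomes -0.8 kcal/mol: a change of 2.0 kcal/mol.

For this class the count runs over 865 pairs, which draw on 961 reactions: the median shift of a reaction energy is 7.4 kcal/mol in size, the median change of a difference 0.6 kcal/mol; eight in ten differences change by 1.3 kcal/mol or less; of 597 pairs with a lower member at B3LYP/def2-SVP, that member is still the lower at B3LYP-D3(BJ)/def2-SVP in 528, the other one in 8, and the call is too close in 61; that count includes this pair.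

On a further pair from this class, no correction is applied: the difference at B3LYP/def2-SVP is taken over at B3LYP-D3(BJ)/def2-SVP, and eight times out of ten that misses by 1.3 kcal/mol or less; the lower member stays the lower in 528 of 597 pairs that can be ranked; the 0.6 kcal/mol of a difference compares with 7.4 kcal/mol for a reaction energy on its own: at least double; the accuracy of either level is not what these counts test.

This pair: a change of 2.0 kcal/mol in the difference, outside the 1.3 kcal/mol that covers eight pairs in ten; the ethyl member lies lower at B3LYP/def2-SVP, while at B3LYP-D3(BJ)/def2-SVP no lower member can be named.

How often such an estimate holds was counted on some computed cases of the class; for further cases it may hold less often.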